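`C[C:9](C)=[CH:6][CH2:4][O:5][S@@:8](=O)c1ccc([N+](=O)[O-])cc1`

Two methyl groups sit on C9, one hydrogen on C6 and two on C4, and C4 carries the oxygen O5 that links the carbon chain to sulfur in the step drawn as `C[C:9](C)=[CH:6][CH2:4][O:5][S@@:8](=O)c1ccc([N+](=O)[O-])cc1>>C[C:9](C)([CH:6]=[CH2:4])[S:8](=O)(c1ccc([N+](=O)[O-])cc1)=[O:5]`. As drawn, from left to right, this step is a [2,3] rearrangement of an allyl sulfinate to an allyl sulfone.

In the reactant, C9 and C6 share the carbon-carbon double bond, and C9 carries no hydrogen. The allyl unit spans C9, C6 and C4, with C9 and C4 as its two ends; O5 is attached at C4, while C9 bears carbon substituents alone. S8 is bound to O5, to a second oxygen drawn doubly bonded, and to a benzene ring with a nitro group para to sulfur. The reactant is drawn with a defined configuration at S8. The reacting atoms run C9, C6, C4, O5, S8 along the chain, and at the saddle point they form a ring of five atoms. C4-O5 breaks, and C9-S8 forms. C6-C4 rises to a double bond, C9-C6 drops to a single bond, and O5-S8 rises to a double bond. What is new in the product is a terminal vinyl group on C9, which now also bears S8 beside its two methyl groups, and a sulfone centre at S8, which carries O5 as a second doubly bonded oxygen and has no drawn configuration.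

Geometries from B3LYP-D3(BJ)/def2-SVP; on them electronic energies in the gas phase, barriers from the reactant at its lowest located minimum. This step's barrier reads 34.0 kcal/mol at B3LYP/def2-SVP and 29.8 kcal/mol at B3LYP-D3(BJ)/def2-SVP, a move by -4.2 kcal/mol. The median move among 98 steps of its class computed alike is -1.2 kcal/mol; eight of ten of those steps lie between -2.2 kcal/mol and +0.3 kcal/mol: this step lies under the lower end of that span. In size the class's median move, -1.2 kcal/mol, stays under the allowance, so the allowance matters more; the class's median added to the barrier at B3LYP/def2-SVP estimates the barrier at B3LYP-D3(BJ)/def2-SVP for a next step computed alike, 1.5 kcal/mol being the allowance: for eight of ten or more of the counted steps the allowance was enough. With nothing added this step's barriers at B3LYP/def2-SVP and at B3LYP-D3(BJ)/def2-SVP lie 4.2 kcal/mol apart; adding the median gives 32.8 kcal/mol and leaves 3.0 kcal/mol: outside the allowance. This step is one of the 98 steps counted.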